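`N[CH:2]([N:3]=[O:4])[CH:8]=O`

C8-N3 to make and C2-C8 to break: the reaction as drawn is `N[CH:2]([N:3]=[O:4])[CH:8]=O>>N/[CH:2]=[N+:3](\[O-:4])[CH:8]=O`. A carbon-nitrogen bond forms, a carbon-carbon bond breaks, a carbon-nitrogen single bond becomes a double bond and a nitrogen-oxygen double bond becomes a single bond: this pattern the step shares with the other members of its class, steps that start from one molecule, all from a public data set, all recomputed at one level. Membership goes by the changing bonds and by which of them share an atom, not by what else the molecule bears; the largest member has 8 non-hydrogen atoms.

The reactant is an open-chain molecule of six non-hydrogen atoms. Its centre is C2, a saturated carbon that carries four different things: an amino group, one hydrogen, a nitroso group through N3, and a formyl group through C8. N3 is joined to C2 by a single bond and to O4 by a double bond. C8 carries one hydrogen and a doubly bonded oxygen, and its one link to the rest of the molecule is C2-C8. The product is an isomer of the reactant. C2-C8 breaks, and C8-N3 forms, a new bond that puts the formyl group on N3. C2-N3 rises to a double bond, and N3-O4 drops to a single bond. At the saddle point three of the four labelled atoms form a ring, and the fourth lies outside it. In the product N3 bears C2, C8 and O4 and a formal positive charge, O4 bears a formal negative charge, and C2 bears the amino group and one hydrogen.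

One level throughout, B3LYP-D3(BJ)/def2-SVP, gas phase, geometries and harmonic frequencies included; in this class one molecule passes through the saddle point; each barrier is taken from the minimum at the reactant end of the path. To the electronic barrier is added the change in zero-point energy, the energy that a molecule's vibrations keep even at absolute zero. This step has an electronic barrier of 16.3 kcal/mol; with zero-point energy it stands at 15.4 kcal/mol: a correction of -0.9 kcal/mol. Four in five of 31 counted steps of the class show a correction from -2.4 kcal/mol to -1.0 kcal/mol, median -1.7 kcal/mol; this step's correction lies over that range. For a further step of the class: its electronic barrier less 1.7 kcal/mol, margin 0.7 kcal/mol: enough in at least four of five counted steps. Applied here the rule yields 14.6 kcal/mol, the calculation 15.4 kcal/mol; that leaves 0.8 kcal/mol, which is outside the margin.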